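Take the structures as drawn in `CCC/[CH:9]=[CH:7]/[CH:8]=[CH:1]/COC[CH:5]=[CH2:6]>>CCC[C@@H:9]1[CH2:6][C@H:5]2COC[C@@H:1]2[CH:8]=[CH:7]1` and look at what sits on each reacting atom. C9 carries a propyl chain and is double-bonded to C7. C7 is joined to C8, and C8 is double-bonded to C1. On C1 you find a methylene, then an oxygen, then a second methylene, and that second methylene sits on C5. C5 is double-bonded to C6, a methylene end with nothing else on it. So a chain of three atoms ties C1 to C5.

Which bonds must change? Two bonds form, C1-C5 and C9-C6. C8-C7 rises to a double bond, while C1-C8, C7-C9 and C5-C6 each drop to a single bond. The drawn product holds a ring of six carbons fused to a ring of five atoms that contains the oxygen. The step drawn here, read from left to right, is an intramolecular Diels-Alder reaction.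

What would you reason from this alone? The forecaster reasoned that the short tether would pull C1-C5 along sooner. It expected C9-C6 to lag, with the propyl chain on C9 and no tether pull at that end. The forecaster concluded that both bonds would still form in a single stage with one transition state. It reasoned that the unactivated alkene at C5-C6 would raise the barrier. The forecaster judged that two neutral partners would meet at a central transition state.

Now walk along the path with me. Unless the sentence names something else, read every energy as electronic energy at B3LYP-D3(BJ)/def2-SVP in the gas phase and every barrier as measured from the minimum at the reactant end of the path. Charges are IAO charges and bond orders are Wiberg bond orders in the IAO basis. Keep your eye on C1-C5 and C9-C6. 27% into the stretch of the path in which the bonds change, the electronic energy at B3LYP-D3(BJ)/def2-SVP in the gas phase stands at 13.4 kcal/mol above the minimum at the reactant end of the path; C1-C5 is 2.43 Å long (bond order 0.13), C9-C6 is 2.56 Å long (0.12).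

Where does the transition state lie? The transition state is reached at 51% of the stretch of the path in which the bonds change. As for its position, the blind forecast that the transition state would be central does not hold: early or late is judged here by the bond orders: on average the two forming bonds have come 36% of their way at the transition state (early under 40%, late over 60%), which makes it early; the place on the way, in per cent of the stretch, is a second measure.

How high is the barrier? The calculation arrives at a 22.1 kcal/mol barrier above the minimum at the reactant end of the path, in electronic energy at ωB97M-V/def2-TZVP//B3LYP-D3(BJ)/def2-SVP in the gas phase. Beside it stands a 17.8 kcal/mol barrier above the minimum at the reactant end of the path, in electronic energy at B3LYP-D3(BJ)/def2-SVP in the gas phase. The blind forecast of 24.0 kcal/mol for the barrier in electronic energy above the minimum at the reactant end of the path at B3LYP-D3(BJ)/def2-SVP in the gas phase was 6.2 kcal/mol too high.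

Do C1-C5 and C9-C6 change together or one after the other? C1-C5 and C9-C6 are about equally far along at the transition state. C1-C5 is half changed at 59% of the stretch of the path in which the bonds change, and C9-C6 is half changed at 59% of that stretch. On the sequence of these two bonds, the blind forecast that C1-C5 would change before C9-C6 along the path stays open: the calculation does not settle it.

How many stages does the path have? The forecast that the path would run in one stage holds: the path has a single stage.

Turn once more to C1-C5 and C9-C6. 74% into the stretch of the path in which the bonds change, the electronic energy at B3LYP-D3(BJ)/def2-SVP in the gas phase stands at 7.5 kcal/mol above the minimum at the reactant end of the path; C1-C5 is 1.90 Å long (bond order 0.71), C9-C6 is 2.06 Å long (0.72). At 74% of that stretch the path is not yet at its end: the energy there lies 39.4 kcal/mol above the minimum at the product end of the path. The step has a reaction energy that comes to -31.9 kcal/mol between the minima at the two ends of the path, in electronic energy at B3LYP-D3(BJ)/def2-SVP in the gas phase.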